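The discussion begins at the reactant end of the path, where every bond stands as drawn in `[C-:5]#[N+:9][c:2]1cccc(O[Si](C)(C)C)c1`. The ring is six-membered and carries two substituents, meta to each other. One is an oxygen that joins the ring to a silicon atom with three methyl groups. The other is the group that reacts. Ring carbon C2 is bonded to N9, and N9 is bonded to the terminal carbon C5. The drawing gives N9 a positive and C5 a negative formal charge.

The reaction as drawn is `C[Si](C)(C)Oc1ccc[c:2]([N+:9]#[C-:5])c1>>C[Si](C)(C)Oc1ccc[c:2]([C:5]#[N:9])c1`. The step drawn here, read from left to right, is a rearrangement of an isocyanide to a nitrile.

Reading the two sides against each other shows what has to happen. On the right of the arrow, C2 is bonded to C5, C5 is bonded to N9, and N9 is the terminal atom; no formal charge is drawn there. One bond forms and one breaks: C2-C5 forms, and C2-N9 breaks. The carbon-nitrogen triple bond is drawn on both sides, and the ring and the silicon-bearing group are drawn alike on both sides. The whole change marked in the drawing therefore lies at C2, in which of the two atoms of the terminal pair is attached to it.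

The drawing leaves several matters open, and this discussion takes them up for this one molecule and this one path. Does the path pass through an intermediate, or does it run without a break? Do C2-C5 and C2-N9 change together or one after the other? Where does the transition state lie? How high is the barrier? And how do the two ends of the path stand against each other?

Two conventions apply to everything that comes next. The level is B3LYP-D3(BJ)/def2-SVP in the gas phase and the energies are given in electronic energy, unless something else is named; a barrier is counted from the minimum at the reactant end of the path. The charges are IAO charges and the bond orders are of Wiberg's kind, in the IAO basis.

As to the course of the reaction, the path runs in one stage. Along that path, the eye goes to the two bonds at C2. C2-C5 reaches half of its change at 54% of the stretch of the path in which the bonds change, and C2-N9 reaches half of its change at 57% of that stretch.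

The next place to look is the saddle point. The transition state lies at 63% of that stretch, and judged by how far the bond changes have come, the transition state is late. The two bonds at C2 are again what there is to read in the molecule there. 63% into the stretch of the path in which the bonds change, the electronic energy at B3LYP-D3(BJ)/def2-SVP in the gas phase stands at 42.1 kcal/mol above the minimum at the reactant end of the path; C2-C5 is 1.64 Å long (bond order 0.69), C2-N9 is 1.79 Å long (0.44).

The height of this saddle point is the next matter. For the climb from the reactant end, the calculation gives a barrier in electronic energy above the minimum at the reactant end of the path at B3LYP-D3(BJ)/def2-SVP in the gas phase that comes to 42.1 kcal/mol. Beside it stands a barrier in electronic energy above the minimum at the reactant end of the path at ωB97M-V/def2-TZVP//B3LYP-D3(BJ)/def2-SVP in the gas phase that comes to 37.2 kcal/mol.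

Beyond the transition state, the same two bonds are read once more, at the close of the stretch in which they change. 100% into the stretch of the path in which the bonds change, the electronic energy at B3LYP-D3(BJ)/def2-SVP in the gas phase stands at 19.6 kcal/mol above the minimum at the reactant end of the path; C2-C5 is 1.48 Å long (bond order 1.00), C2-N9 is 2.23 Å long (0.05). The point at 100% of that stretch is not the path's end: its energy stands 38.9 kcal/mol above the minimum at the product end of the path. The calculation finds a reaction energy in electronic energy between the minima at the two ends of the path at B3LYP-D3(BJ)/def2-SVP in the gas phase that comes to -19.3 kcal/mol.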